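`NC(=O)N(c1nc(-c2ccc(F)cc2)cs1)c1c(Cl)ccc[c:4]1[Br:1].[Cu:2]<-1(<-[n]2ccccc2-c2cccc[n]21)[N:3]1CCCC1=O`

The organic partner is an aryl bromide, and its bromine Br1 sits on ring carbon C4. The ring carbon beside C4 carries a urea nitrogen, and that nitrogen also holds a thiazole with a fluorophenyl group on it. The ring carbon on the far side of that one carries chlorine. Here is the whole step: `NC(=O)N(c1nc(-c2ccc(F)cc2)cs1)c1c(Cl)ccc[c:4]1[Br:1].[Cu:2]<-1(<-[n]2ccccc2-c2cccc[n]21)[N:3]1CCCC1=O>>[Cu:2]<-1(<-[n]2ccccc2-c2[n]1cccc2)([Br:1])([N:3]1C(=O)CCC1)[c:4]1cccc(Cl)c1N(c1scc(n1)-c1ccc(F)cc1)C(=O)N`. The aryl halide is not yet bound to Cu2 at the start, and its approach is part of the climb. At the start the two drawn molecules make up one complex.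

Both geometries and energies were produced by a neural network potential named OrbMol v2. Now the metal side. In the starting complex Cu2 holds bipyridine and a deprotonated pyrrolidinone. Both bipyridine ring nitrogens lend electrons to Cu2, and N3 is the lactam nitrogen, bonded to a carbonyl carbon inside its ring. What happens here is an oxidative addition of an aryl halide to a neutral copper complex. In the drawing Cu2-C4 and Cu2-Br1 form while C4-Br1 breaks. In the final form Cu2 carries the bipyridine, N3, C4 and Br1 all at once, with the chlorine and urea groups still on the aryl ring.

The drawing leaves a few things open, and these are my questions. Which spin state is in play? How far has C4-Br1 stretched by the top of the barrier? Does the metal already sit on both C4 and Br1 at that point? What happens to the angles at Cu2 on the way down, and does N3 stay on the metal? How much energy does the whole thing cost?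

Taking them in turn: all three points were treated as singlets. C4-Br1 goes from 1.89 Å through 2.27 Å at the top of the barrier to 2.97 Å. At the top of the barrier Cu2-C4 is 2.05 Å, in the final form 1.91 Å. Cu2-Br1 is 2.36 Å at the top of the barrier and 2.30 Å in the final form. At the top of the barrier the angle C4-Cu2-Br1 is 61°, in the final form 89°. At the top of the barrier the angle N3-Cu2-C4 is 93°, in the final form 84°. Cu2-N3 is 1.94 Å at the top of the barrier and 1.88 Å in the final form.

On to the energies. OrbMol v2 imitates ωB97M-V/def2-TZVPD; a small network taught at that level on like steps corrected the electronic energies. Zero-point energy is left out of the electronic energies. Gas-phase electronic energy is meant, counted from the starting form. The step takes a climb of 28.2 kcal/mol to the saddle point. Only one starting conformer and arrangement of the partners was followed. Counted from the start, the final form is 19.4 kcal/mol higher. The profile also holds a return barrier of 8.8 kcal/mol. Just this step of the cycle was calculated. At the end of this step one nitrogen of the chelating ligand is held only loosely by copper.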